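Let us put the reactant on the board and read it before we ask anything of it: `[H]/[C-:6]=[C:1]1\CCC=[N+:4]1C`. We have a ring of five atoms. N4 sits in it, carries a methyl group and a formal positive charge, and is drawn with a double bond to a ring carbon on one side. On its other side N4 is bonded to C1, which is also a ring atom. C1 is joined to a chain of two methylene groups that runs round to the carbon doubly bonded to N4. Outside the ring, C1 is drawn with a double bond to C6, and C6 bears one hydrogen and the formal negative charge. Plus and minus are thus two bonds apart, with C1 between them.

Now the product beside it: `C/[N:4]=C/CC[C:1]#[CH:6]`. The ring is gone. N4 keeps its methyl group and its double bond to carbon, now as a neutral atom at one end of an open chain. At the other end C1 and C6 are drawn with a triple bond, and C6 still has its hydrogen. Between the two ends the methylene groups stand as they did.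

The bookkeeping is short. N4-C1 breaks, and this opens the ring. The bond C1-C6 goes from double as drawn to triple as drawn. Both formal charges vanish in the same step.

What is open, then? How high is the climb out of the reactant? Where on the way does the transition state lie? How long is N4-C1 at the points we look at, and what is its bond order there? Does the path have one stage or several?

Two conventions before we walk: bond orders are Wiberg bond orders in the IAO basis, and energies are given in electronic energy at B3LYP-D3(BJ)/def2-SVP in the gas phase, unless something else is named, and a barrier is counted from the minimum at the reactant end of the path.

We start at the reactant end and keep our eyes on the bond between the nitrogen and C1. The calculation gives that at 3% of the stretch of the path in which the bonds change the electronic energy at B3LYP-D3(BJ)/def2-SVP in the gas phase is 1.5 kcal/mol above the minimum at the reactant end of the path, with N4-C1 at 1.52 Å (bond order 0.89).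

Next we look for the top. According to the calculation, the transition state comes at 30% of the stretch of the path in which the bonds change, and N4-C1 reaches half of its change at 30% of that stretch. As for its character, judged by how far the bond changes have come, the transition state is central. For the height, the calculation gives a barrier of 6.4 kcal/mol in electronic energy above the minimum at the reactant end of the path at B3LYP-D3(BJ)/def2-SVP in the gas phase. With the second functional on the same geometries it gives a barrier of 5.3 kcal/mol in electronic energy above the minimum at the reactant end of the path at ωB97M-V/def2-TZVP//B3LYP-D3(BJ)/def2-SVP in the gas phase.

On the question of stages, the path has a single stage.

What remains is the far side of the top. There we ask again where N4 and C1 stand relative to each other and where the energy lies against our starting minimum. The calculation finds that at 75% of the stretch of the path in which the bonds change the electronic energy at B3LYP-D3(BJ)/def2-SVP in the gas phase is -5.7 kcal/mol above the minimum at the reactant end of the path, with N4-C1 at 2.23 Å (bond order 0.11).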